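Two fluorines and a carbonyl oxygen stand at the reacting atoms of one partner in `O=[C:8]=[C:7](F)F.CC(=O)O[C:1]#[C:5]C(F)(F)F>>CC(=O)O[C:1]1=[C:5](C(F)(F)F)[C:7](F)(F)[C:8]1=O`, and an acetoxy group and a trifluoromethyl group stand at those of the other. In the ketene, C8 carries the oxygen and C7 carries the two fluorines. In the alkyne, C1 carries the oxygen of the acetoxy group and C5 carries the trifluoromethyl group.

Which bonds change? C7-C5 forms and C8-C1 forms, so a ring closes. The product holds a four-membered ring. C7-C8, drawn double in the ketene, drops to a single bond. C1-C5, drawn triple in the alkyne, is drawn double in the product. As drawn, each group stays on its carbon, and C8 ends as the carbonyl carbon of the ring.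

The step drawn here, read from left to right, is a [2+2] cycloaddition of a ketene with an alkyne to a cyclobutenone.

Three questions are open. How high is the barrier, how does that number respond to the level of theory, and where does the step lead?

Any height needs a convention. The setting, unless another is named: electronic energy, ωB97M-V/def2-TZVP//B3LYP-D3(BJ)/def2-SVP, the gas phase, with a barrier measured from the complex of the two partners. The path from the complex to the product carries a barrier that comes to 16.5 kcal/mol in electronic energy above the complex of the two partners at ωB97M-V/def2-TZVP//B3LYP-D3(BJ)/def2-SVP in the gas phase.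

What happens to this number at other levels? For this comparison the geometries stay as they are, and the energy alone is taken anew at each level. On the geometries optimised at B3LYP-D3(BJ)/def2-SVP, the saddle point's and those of the minima on both sides, the barrier in electronic energy above the complex of the two partners in the gas phase comes to 13.4 kcal/mol at B3LYP-D3(BJ)/def2-SVP, 12.1 kcal/mol at B3LYP/6-31G(d), 11.0 kcal/mol at B3LYP-D3(BJ)/6-31G(d), 13.6 kcal/mol at B3LYP-D3(BJ)/def2-TZVP and 16.5 kcal/mol at ωB97M-V/def2-TZVP.

How far does each of the related levels stand from the level that produced the geometries? Take them one at a time. Here, in electronic energy in the gas phase, the change from B3LYP-D3(BJ)/def2-SVP to B3LYP/6-31G(d)//B3LYP-D3(BJ)/def2-SVP lowers the barrier, counted from the complex of the two partners, by 1.3 kcal/mol. Next, in electronic energy in the gas phase, the change from B3LYP-D3(BJ)/def2-SVP to B3LYP-D3(BJ)/6-31G(d)//B3LYP-D3(BJ)/def2-SVP lowers the barrier, counted from the complex of the two partners, by 2.4 kcal/mol. Then, in electronic energy in the gas phase, the change from B3LYP-D3(BJ)/def2-SVP to B3LYP-D3(BJ)/def2-TZVP//B3LYP-D3(BJ)/def2-SVP moves the barrier, counted from the complex of the two partners, by 0.2 kcal/mol: the two values count as about the same.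

Where does the step lead? The path ends at the minimum of the ring product.

The step has a -75.4 kcal/mol reaction energy in electronic energy between the minima at the two ends of the path at B3LYP-D3(BJ)/def2-SVP in the gas phase.

The step shows a -78.0 kcal/mol reaction energy in electronic energy between the minima at the two ends of the path at ωB97M-V/def2-TZVP//B3LYP-D3(BJ)/def2-SVP in the gas phase.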